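`C[C:4](=[O:9])[N:1](C)[SiH2:3]c1cccc(C#N)c1`

The silicon atom Si3 carries two hydrogens and a benzene ring, and that ring bears a cyano group meta to the silicon. Si3 is also bonded to N1, which carries a methyl group and the carbonyl carbon C4. C4 in turn carries a second methyl group and a double bond to O9, so O9 stands two bonds from N1 and three bonds from Si3 in the reactant. The step as drawn is `C[C:4](=[O:9])[N:1](C)[SiH2:3]c1cccc(C#N)c1>>C/[C:4]([O:9][SiH2:3]c1cccc(C#N)c1)=[N:1]\C`. On the right-hand side, Si3 is bonded to O9 and N1 keeps its methyl group. Si3-O9 forms and Si3-N1 breaks. N1-C4 rises to a double bond, and C4-O9 drops to a single bond. The benzene ring, the cyano group and both methyl groups are drawn alike on the two sides.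

As drawn, from left to right, this step is a 1,3-shift of a silyl group from nitrogen to oxygen.

The saddle point and the minima on both sides were optimised at B3LYP-D3(BJ)/def2-SVP, and every other level is a single point on those structures. How high is the barrier at the level of the optimisation, and what does each of the other levels give for it? Unless something else is named, an energy here is an electronic energy at B3LYP-D3(BJ)/def2-SVP in the gas phase and a barrier is counted from the reactant at its lowest located minimum.

Level after level on the same structures (the saddle point and the minima on both sides, from B3LYP-D3(BJ)/def2-SVP), the barrier in electronic energy above the reactant at its lowest located minimum in the gas phase reads 14.0 kcal/mol at B3LYP-D3(BJ)/def2-SVP, 12.9 kcal/mol at B3LYP-D3(BJ)/6-31G(d), 15.3 kcal/mol at M06-2X/6-311+G(d,p), 12.9 kcal/mol at M06-2X/def2-TZVP and 13.9 kcal/mol at ωB97X-D/def2-SVP.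

The two ends of the step come next. At the level of the optimisation, the calculation assigns the step a 5.9 kcal/mol reaction energy in electronic energy between the reactant and the product, each at its lowest located minimum at B3LYP-D3(BJ)/def2-SVP in the gas phase. Of the four single points, the first gives a 4.6 kcal/mol reaction energy in electronic energy between the reactant and the product, each at its lowest located minimum at B3LYP-D3(BJ)/6-31G(d)//B3LYP-D3(BJ)/def2-SVP in the gas phase. The next two give a 5.5 kcal/mol reaction energy in electronic energy between the reactant and the product, each at its lowest located minimum at M06-2X/6-311+G(d,p)//B3LYP-D3(BJ)/def2-SVP in the gas phase and a 3.2 kcal/mol reaction energy in electronic energy between the reactant and the product, each at its lowest located minimum at M06-2X/def2-TZVP//B3LYP-D3(BJ)/def2-SVP in the gas phase. The last one gives a 7.1 kcal/mol reaction energy in electronic energy between the reactant and the product, each at its lowest located minimum at ωB97X-D/def2-SVP//B3LYP-D3(BJ)/def2-SVP in the gas phase.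

How large is the shift in the barrier at two of these levels, set against the level of the optimisation? With B3LYP-D3(BJ)/def2-SVP as the reference, M06-2X/6-311+G(d,p)//B3LYP-D3(BJ)/def2-SVP gives a barrier, counted from the reactant at its lowest located minimum, that is 1.3 kcal/mol higher, in electronic energy in the gas phase. With B3LYP-D3(BJ)/def2-SVP as the reference, ωB97X-D/def2-SVP//B3LYP-D3(BJ)/def2-SVP moves the barrier, counted from the reactant at its lowest located minimum, by no more than 0.1 kcal/mol, in electronic energy in the gas phase: the two values count as about the same.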